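Six atoms make up the ring in which the bonds change at the saddle point of `CO[C:6]1=[CH:9][CH:2]=[CH:1]CC1.C[C:7]#[C:5]C=O>>CO[C@@:6]12CC[C@@H:1]([CH:2]=[CH:9]1)[C:7](C)=[C:5]2C=O`: C6, C9, C2 and C1 of the diene, and C7 and C5 of the alkyne. In the diene `CO[C:6]1=[CH:9][CH:2]=[CH:1]CC1`, C6 carries the methoxy group and is double-bonded to C9, C9 is joined by a single bond to C2, and C2 is double-bonded to C1. Two methylene groups link C1 and C6, completing a six-membered carbon ring. In the alkyne `C[C:7]#[C:5]C=O`, C7 carries a methyl group and C5 carries the aldehyde group, with a triple bond between them.

Reading across the arrow, two bonds form, C6-C5 and C1-C7. C9-C2 rises to a double bond. C6-C9 drops to a single bond, and so does C2-C1. C5-C7 is drawn as a triple bond on the left and as a double bond on the right. In the product, C6 and C1 are the bridgehead atoms of a bicyclic skeleton, and the methoxy group stays on C6.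

The step drawn here, read from left to right, is a Diels-Alder reaction with an alkyne as the dienophile. Turning an acyl group about its bond to the alkyne carbon can give more than one saddle point, and only one of them is given here, so its barrier is not shown to be the lowest; a check of eight reactions of amide, aldehyde, trifluoromethyl ketone and diester alkynes (b3lyp-d3bj with def2-svp, up to five starts each) found two to four, the two lowest about the same in height on six, close on two.

The saddle point and the minima on both sides were optimised at B3LYP-D3(BJ)/def2-SVP, and every other level discussed here is a single point on those structures. How high does the saddle point lie above the separated molecules? What energy separates the two sides of the arrow? By how much do these numbers differ from one level to the next?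

These questions need a convention: what follows is electronic energy at B3LYP-D3(BJ)/def2-SVP in the gas phase, with each barrier counted from the separated molecules, wherever nothing else is named. Taking the optimised structures as they stand, the calculation gives a 10.8 kcal/mol barrier at B3LYP-D3(BJ)/def2-SVP in the gas phase, in electronic energy, above the separated molecules. Between the two sides of the arrow lies a reaction energy of -46.4 kcal/mol at B3LYP-D3(BJ)/def2-SVP in the gas phase, in electronic energy, between the separate, relaxed molecules of the two sides.

The first single point keeps the functional of the optimisation and exchanges its basis set. This calculation gives a 9.7 kcal/mol barrier at B3LYP-D3(BJ)/6-31G(d)//B3LYP-D3(BJ)/def2-SVP in the gas phase, in electronic energy, above the separated molecules. Beside that barrier stands a reaction energy of -47.1 kcal/mol at B3LYP-D3(BJ)/6-31G(d)//B3LYP-D3(BJ)/def2-SVP in the gas phase, in electronic energy, between the separate, relaxed molecules of the two sides.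

The next single point keeps the basis set of the optimisation and exchanges its functional. Here the step has a 9.6 kcal/mol barrier at PBE0-D3(BJ)/def2-SVP//B3LYP-D3(BJ)/def2-SVP in the gas phase, in electronic energy, above the separated molecules. The two sides are then separated by a reaction energy of -55.7 kcal/mol at PBE0-D3(BJ)/def2-SVP//B3LYP-D3(BJ)/def2-SVP in the gas phase, in electronic energy, between the separate, relaxed molecules of the two sides. In electronic energy in the gas phase, the change from B3LYP-D3(BJ)/def2-SVP to PBE0-D3(BJ)/def2-SVP//B3LYP-D3(BJ)/def2-SVP lowers the barrier, counted from the separated molecules, by 1.2 kcal/mol.

The remaining single point exchanges both the functional and the basis set. For the saddle point, the result is an 18.6 kcal/mol barrier at ωB97M-V/def2-TZVP//B3LYP-D3(BJ)/def2-SVP in the gas phase, in electronic energy, above the separated molecules. The two sides of the arrow now stand at a reaction energy of -46.5 kcal/mol at ωB97M-V/def2-TZVP//B3LYP-D3(BJ)/def2-SVP in the gas phase, in electronic energy, between the separate, relaxed molecules of the two sides. In electronic energy in the gas phase, the change from B3LYP-D3(BJ)/def2-SVP to ωB97M-V/def2-TZVP//B3LYP-D3(BJ)/def2-SVP raises the barrier, counted from the separated molecules, by 7.8 kcal/mol.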